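`[cH:9]1[cH:2][n:3][n:4][cH:6][n:1]1.C/[CH:7]=[CH:11]/[N+](=O)[O-]>>C[C@@H:7]1[C@H:2]2[CH:9]=[N:1][C@H:6]([N:4]=[N:3]2)[C@H:11]1[N+](=O)[O-]`

`[cH:9]1[cH:2][n:3][n:4][cH:6][n:1]1.C/[CH:7]=[CH:11]/CO>>C[C@@H:7]1[C@H:2]2[CH:9]=[N:1][C@H:6]([N:4]=[N:3]2)[C@H:11]1CO`

The pair shown is made of two reactions of a single class: each time, from left to right as drawn, a Diels-Alder reaction of an azine with an alkene or allene.

The nitro member and the hydroxymethyl member differ in one group, the one on C11: a nitro group in the nitro member, a hydroxymethyl group in the hydroxymethyl member. On the left-hand side of each stand two molecules. One is the six-membered ring with nitrogen at N1, N3 and N4 and carbon at C2, C6 and C9. The other is an alkene with the double bond C7-C11, a methyl group on C7 and the changed group on C11. On the right-hand side of each stands one bicyclic molecule that holds all the atoms of the left-hand side. It has two bonds that the left-hand side lacks: C2-C7 and C6-C11. Through them, C7 and C11 form a two-carbon bridge across the ring, between C2 and C6. C7-C11 drops to a single bond. In the ring, N3-N4 and C9-N1 each rise to a double bond, and C2-N3, N4-C6, C9-C2 and C6-N1 each drop to a single bond. The changed group sits on C11 on both sides: directly on an atom that gains a new bond. The nitro group is held there by its nitrogen, the hydroxymethyl group by its carbon, with the oxygen one atom beyond that carbon.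

The same structures, those optimised in the gas phase, are used in both media; the level B3LYP-D3(BJ)/def2-SVP and electronic energy are common to the four reaction energies; which member has the lower, that is the more negative, reaction energy is said only for differences above 1.0 kcal/mol; either member's reaction energy is a difference between the separate, relaxed molecules of the two sides: right-hand side less left-hand side.

In the gas phase, -12.6 kcal/mol is computed as the reaction energy of the nitro member, -19.0 kcal/mol as that of the hydroxymethyl member; the two differ by 6.4 kcal/mol, with the hydroxymethyl member the lower.

The nitro member has a reaction energy of -11.1 kcal/mol in a conductor-like polarizable continuum model of toluene, the hydroxymethyl member one of -17.5 kcal/mol; the hydroxymethyl member's reaction energy is the lower of the two, by 6.4 kcal/mol.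

The difference, the hydroxymethyl member's reaction energy less the nitro member's, is itself a reaction energy: that of a formal exchange, the hydroxymethyl member's reaction run forwards and the nitro member's run backwards.

The nitro member's reaction energy shifts by +1.5 kcal/mol between the gas phase and the conductor-like model of toluene; the hydroxymethyl member's shifts by +1.5 kcal/mol: the difference stays at -6.4 kcal/mol, the same to the tenth.

In this class, where 319 pairs of 277 reactions are counted, a pair's difference changes by a median of 0.4 kcal/mol, against 0.9 kcal/mol for a reaction energy alone, both as sizes; in eight pairs out of ten the change is 0.7 kcal/mol or less; 233 pairs can be ranked in the gas phase, and in the conductor-like model of toluene the ranking is unchanged in 217, reversed in none and lost, as too close, in 16; the pairs counted for the class include this pair.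

Given a further pair from this class, take the difference as it stands in the gas phase and use that value in the conductor-like model of toluene: eight pairs out of ten stay within 0.7 kcal/mol; the lower member stays the lower in 217 of 233 pairs that can be ranked; for a single reaction energy the median shift is 0.9 kcal/mol: at least twice a difference's 0.4 kcal/mol; the 0.7 kcal/mol reflects how the differences scatter, not how accurate the continuum model is.

The rule holds exactly here: the difference is the same to the tenth at both settings; and the hydroxymethyl member keeps the lower reaction energy from the gas phase to the conductor-like model of toluene.

How often such an estimate holds was counted on some computed cases of the class; for further cases it may hold less often.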